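Which atoms make up the ring in which the bonds change? In the step `CC(=O)N(C)[C:1](N)([OH:7])[CH2:8]C>>CC(=O)N(C)[C:1](N)=[O:7].C[CH3:8]`, the reacting atoms at the saddle point form a ring of four: C1, O7, H7 and C8. In this step, as in every member of its class, a carbon-hydrogen bond forms, a carbon-carbon bond breaks, a hydrogen-oxygen bond breaks and a carbon-oxygen single bond becomes a double bond; the members are steps that start from one molecule, all from two public data sets and recomputed here. The sorting looks at the changing bonds and at which of them share an atom, at nothing beyond in the molecule; the members hold up to 10 non-hydrogen atoms.

What is the starting molecule? In `CC(=O)N(C)[C:1](N)([OH:7])[CH2:8]C` one saturated carbon, C1, bears four different groups: a hydroxyl group, an amino group, an ethyl group and an amide nitrogen. That nitrogen bears a methyl group and an acetyl group.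

Where in this molecule do the reacting atoms stand? O7 is the oxygen of the hydroxyl group, and H7 is the hydrogen on it. C8 is the methylene carbon of the ethyl group: it is bound to C1 and bears a methyl group and two hydrogens. O7 and C8 both stand on C1, and the drawing links the four atoms in one chain, from H7 through O7 and C1 to C8.

Which bonds change between these atoms? Two bonds break: O7-H7 and C1-C8. One bond forms: C8-H7. C1-O7 rises to a double bond.

What is new in the products? One molecule has become two, and neither drawing shows a formal charge. The smaller, `C[CH3:8]`, is ethane: C8 now bears the former H7 where it bore C1. The other, `CC(=O)N(C)[C:1](N)=[O:7]`, is a urea, with C1 as its carbonyl carbon. C1 now bears O7 as carbonyl oxygen, the amino group and the nitrogen with the methyl group. That nitrogen now stands between two carbonyl groups, the acetyl group and the new one at C1.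

Both barriers count from the minimum at the reactant end of the path, at B3LYP-D3(BJ)/def2-SVP, with geometries and harmonic frequencies of that level, as an ideal gas at 298.15 K and 1 atm; in this class one molecule passes through the saddle point. Zero-point energy, thermal enthalpy and entropy all change on the way up; the first two changes, and minus the temperature times the third, make the electronic barrier a free energy of activation. -6.6 kcal/mol: that is the correction of this step, whose barrier is 66.4 kcal/mol in electronic energy and 59.8 kcal/mol in free energy. One molecule keeps its translation and nearly all its rotation: the entropy term alone comes to -1.3 kcal/mol. 191 of this class's steps give a median correction of -5.2 kcal/mol; their middle four fifths span -6.4 kcal/mol to -3.9 kcal/mol; the step told here lies under that range. With 5.2 kcal/mol taken off, the electronic barrier met the barrier in free energy within 1.3 kcal/mol in at least four of five counted steps; the same serves for a further step of the class. Here: 66.4 kcal/mol less 5.2 kcal/mol leaves 61.2 kcal/mol, against 59.8 kcal/mol computed: 1.4 kcal/mol apart, outside the margin.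

How often such an estimate holds was counted on some computed cases of the class; for further cases it may hold less often.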